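`O=C(O)[CH:7](C[CH:9]=[O:2])[OH:1]`

Both members share one skeleton: a carbinol carbon C7 bearing H7 and the hydroxyl group O1-H1, a methylene link, and an aldehyde group made of C9 and O2. The carboxy member is `[O:2]=[CH:9]C[CH:7]([OH:1])C(=O)O`, the amino member `N[CH:7]([OH:1])C[CH:9]=[O:2]`. The one group that varies sits directly on C7, an atom that gives up a bond to hydrogen. Comparing reactant and product as drawn, C7-H7 breaks and C9-H7 forms, O1-H1 breaks and O2-H1 forms, C7-O1 rises to a double bond and C9-O2 drops to a single bond. The six reacting atoms make up a ring of six at the saddle point. For the carboxy member the labelled reaction is `O=C(O)[CH:7](C[CH:9]=[O:2])[OH:1]>>O=C(O)[C:7](C[CH2:9][OH:2])=[O:1]`.

The forecaster reasoned that H7 would leave C7 as a hydride-like particle, so that C7 should have to shed electron density at the saddle point. A donor on that carbon was expected to stabilise the transition state, and an acceptor was expected to destabilise it. The forecaster pictured the nitrogen lone pair pushing density into C7 and supporting the growing carbonyl group toward an amide. The forecaster thought the carboxylic acid group would drain density from the same carbon and would make the departure of H7 harder.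

An energy is needed at this point, and what follows is electronic energy at B3LYP-D3/TZVP in the gas phase wherever nothing else is named, with each barrier counted from the reactant as the data set optimised it on its own. The energies are the RGD1 data set's own, at B3LYP-D3/TZVP; the set assigned each saddle point to its reaction with a trained classifier and reports no path followed from any of them at a DFT level; bond orders and charges are ours, at B3LYP-D3(BJ)/def2-SVP on the data set's geometries. For the two barriers the calculation gives this difference: the barrier in electronic energy at B3LYP-D3/TZVP in the gas phase (above the reactant as the data set optimised it on its own) of the carboxy member lies 12.4 kcal/mol above that of the amino member. On which member comes out below: the blind forecast that the amino member would have the lower barrier holds: the barrier in electronic energy at B3LYP-D3/TZVP in the gas phase (above the reactant as the data set optimised it on its own) for the amino member, 48.5 kcal/mol, is lower than that for the carboxy member, 60.9 kcal/mol. On the size of the gap: the blind forecast of 5.0 kcal/mol for the gap by which the amino member would lie below the other, both barriers taken in electronic energy at B3LYP-D3/TZVP in the gas phase (above the reactant as the data set optimised it on its own), came out 7.4 kcal/mol too small.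

The two saddle points can now be set side by side. For how far each bond has changed, the bond orders are of Wiberg's kind, in the IAO basis, at B3LYP-D3(BJ)/def2-SVP on the data set's geometries. The varied group stands on C7. The bonds to ask about next are the two that hold H7. According to the calculation, the two members are about the same in the C7-H7 distance, the share of its change in bond order that C9-H7 has made and the share of its change in bond order that C7-H7 has made, all at the transition state. In length, C9-H7 at the transition state of the carboxy member, 1.39 Å, is shorter than that bond at the transition state of the amino member, 1.46 Å.

The proton H1 between the two oxygen atoms comes next. For the bond that breaks, the calculation gives that O1-H1 at the transition state of the amino member, 1.01 Å, is shorter than that bond at the transition state of the carboxy member, 1.13 Å. For the bond that forms, it gives that O2-H1 at the transition state of the carboxy member, 1.36 Å, is shorter than that bond at the transition state of the amino member, 1.68 Å. In terms of bond order, the share of its change in bond order that O2-H1 has made at the transition state of the amino member, 14%, is smaller than that at the transition state of the carboxy member, 37%. Within the amino member, at the transition state of the amino member, O1-H1 is less advanced than C7-H7, and C9-H7 is further along than O2-H1 at the transition state of the amino member. Within the carboxy member, C7-H7 is further along than O1-H1 at the transition state of the carboxy member, and O1-H1 and O2-H1 are about equally far along at the transition state of the carboxy member.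

On the product side the calculation finds that the reaction energy in electronic energy at B3LYP-D3/TZVP in the gas phase (between the molecules of the two sides, each as the data set optimised it on its own) for the amino member, -20.1 kcal/mol, is lower than that for the carboxy member, 1.0 kcal/mol.

Which feature of the proton transfer goes with the barrier in this pair?

In this pair the lower barrier in electronic energy at B3LYP-D3/TZVP in the gas phase goes with the smaller share of its change in bond order that O1-H1 has made at the transition state.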